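`Fc1cccc([C@@H:8]2[CH2:6][CH:9]=[N:4]2)c1`

The bonds at stake are C6-C8, C6-C9, N4-C8 and C9-N4, and we write them on the board in one line: `Fc1cccc([C@@H:8]2[CH2:6][CH:9]=[N:4]2)c1>>Fc1cccc(/[CH:8]=[N:4]\[CH:9]=[CH2:6])c1`. Let us read that line from left to right. C6-C8 breaks. C6-C9 rises to a double bond. N4-C8 rises to a double bond. C9-N4 drops to a single bond. The drawn reactant is a single molecule with a four-membered ring, and the fluorophenyl group stands on C8. The step drawn here, read from left to right, is a four-electron ring opening of a 1-azetine.

So we have one saddle point between these two structures, and we want its height. How high is it? What happens to that number as we move from one kind of energy to the next? And from which point on the path do we start the count?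

Energies are given in electronic energy at ωB97M-V/def2-TZVP//B3LYP-D3(BJ)/def2-SVP in the gas phase, unless something else is named, and a barrier is counted from the reactant at its lowest located minimum. For this step the calculation finds a barrier of 39.2 kcal/mol in electronic energy above the reactant at its lowest located minimum at ωB97M-V/def2-TZVP//B3LYP-D3(BJ)/def2-SVP in the gas phase.

Now we go along the kinds of energy, one at a time. Adding zero-point energy brings us to a barrier of 37.4 kcal/mol in electronic energy with zero-point energy above the reactant at its lowest located minimum at ωB97M-V/def2-TZVP//B3LYP-D3(BJ)/def2-SVP in the gas phase. Seen as a shift, going from electronic energy to electronic energy with zero-point energy at B3LYP-D3(BJ)/def2-SVP in the gas phase lowers the barrier, counted from the reactant at its lowest located minimum, by 1.8 kcal/mol. Enthalpy comes next, with a barrier of 37.4 kcal/mol in enthalpy above the reactant at its lowest located minimum at ωB97M-V/def2-TZVP//B3LYP-D3(BJ)/def2-SVP in the gas phase. Free energy in the harmonic treatment brings a barrier of 37.9 kcal/mol in free energy (harmonic, 1 atm) above the reactant at its lowest located minimum at ωB97M-V/def2-TZVP//B3LYP-D3(BJ)/def2-SVP in the gas phase.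

The low modes need a word on the board. The treatment after Grimme places the entropy of each vibration between that of a harmonic oscillator and that of a free rotor, the softer the vibration the closer to the rotor, while zero-point energy and enthalpy stay harmonic. With that treatment we write down a barrier of 37.6 kcal/mol in free energy (low modes after Grimme, 1 atm) above the reactant at its lowest located minimum at ωB97M-V/def2-TZVP//B3LYP-D3(BJ)/def2-SVP in the gas phase. Seen as a shift, going from electronic energy to free energy (low modes after Grimme, 1 atm) at B3LYP-D3(BJ)/def2-SVP in the gas phase lowers the barrier, counted from the reactant at its lowest located minimum, by 1.6 kcal/mol.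

The standard state remains. In the harmonic treatment the entry is a barrier of 37.9 kcal/mol in free energy (harmonic, 1 M) above the reactant at its lowest located minimum at ωB97M-V/def2-TZVP//B3LYP-D3(BJ)/def2-SVP in the gas phase. With the low modes after Grimme the entry is a barrier of 37.6 kcal/mol in free energy (low modes after Grimme, 1 M) above the reactant at its lowest located minimum at ωB97M-V/def2-TZVP//B3LYP-D3(BJ)/def2-SVP in the gas phase.

Now the starting point of the count. The path itself has an end on the reactant side, and that minimum is a starting point of its own. From there the calculation has a barrier of 39.2 kcal/mol in electronic energy above the minimum at the reactant end of the path at ωB97M-V/def2-TZVP//B3LYP-D3(BJ)/def2-SVP in the gas phase.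

Where does the step lead? The step has a -7.1 kcal/mol reaction energy in electronic energy between the minima at the two ends of the path at B3LYP-D3(BJ)/def2-SVP in the gas phase. The step also has a -1.2 kcal/mol reaction energy in electronic energy between the minima at the two ends of the path at ωB97M-V/def2-TZVP//B3LYP-D3(BJ)/def2-SVP in the gas phase.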